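Two new bonds have to be made in the step `[CH:6]#[N+:5][NH-:9].c1coc([CH:1]=[O:3])n1>>c1coc([C@@H:1]2[NH:9][N:5]=[CH:6][O:3]2)n1`: C6-O3 and N9-C1. No bond is drawn as breaking outright. O3-C1, the carbonyl double bond of the aldehyde, drops to a single bond, and C6-N5, drawn triple in the reactant, stands double in the product. The step drawn here, read from left to right, is a 1,3-dipolar cycloaddition of a nitrile imine to a carbonyl group. The three atoms C6, N5 and N9 carry the formal charges of the reactant, plus on N5 and minus on N9, and the product as drawn has neither charge. Its new ring has five members, C1, N9, N5, C6 and O3. C1 keeps its hydrogen and the oxazole ring as substituents, and N9 and C6 each keep their hydrogen.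

How high does the saddle point of this ring closure stand above the two separated molecules? How far does that number move when the geometries stay fixed and the electronic treatment alone is exchanged? What does a continuum medium do to it? And where does the path end?

Every answer needs a convention: the level is ωB97M-V/def2-TZVP//B3LYP-D3(BJ)/def2-SVP in the gas phase and the energies are given in electronic energy, unless something else is named; a barrier is counted from the separated molecules. The calculation finds a barrier in electronic energy above the separated molecules at ωB97M-V/def2-TZVP//B3LYP-D3(BJ)/def2-SVP in the gas phase that comes to 4.8 kcal/mol. That is one quotation of this saddle point among several. Keeping the structures of the saddle point and of the minima on both sides as B3LYP-D3(BJ)/def2-SVP gave them, the barrier in electronic energy above the separated molecules in the gas phase is 3.5 kcal/mol at B3LYP-D3(BJ)/def2-SVP, 2.8 kcal/mol at B3LYP-D3(BJ)/6-31G(d), 5.9 kcal/mol at B3LYP-D3(BJ)/def2-TZVP, 3.6 kcal/mol at M06-2X/6-31G(d) and 4.8 kcal/mol at ωB97M-V/def2-TZVP.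

Each of these numbers can be read against the level that supplied the geometries. Two of the comparisons stay with one functional and exchange the basis set. In the first, in electronic energy in the gas phase, the change from B3LYP-D3(BJ)/def2-SVP to B3LYP-D3(BJ)/6-31G(d)//B3LYP-D3(BJ)/def2-SVP moves the barrier, counted from the separated molecules, by 0.7 kcal/mol, which counts as about the same. In the second, in electronic energy in the gas phase, the change from B3LYP-D3(BJ)/def2-SVP to B3LYP-D3(BJ)/def2-TZVP//B3LYP-D3(BJ)/def2-SVP raises the barrier, counted from the separated molecules, by 2.4 kcal/mol. The third comparison exchanges functional and basis set in one move: in electronic energy in the gas phase, the change from B3LYP-D3(BJ)/def2-SVP to M06-2X/6-31G(d)//B3LYP-D3(BJ)/def2-SVP moves the barrier, counted from the separated molecules, by 0.1 kcal/mol, which counts as about the same.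

The medium comes last, and it is treated on the same saddle point. For one solvent, going from the gas phase to a conductor-like polarizable continuum model of acetonitrile at B3LYP-D3(BJ)/def2-SVP, in electronic energy, raises the barrier, counted from the separated molecules, by 1.8 kcal/mol. Two continuum treatments share a second solvent. In the first of them, going from the gas phase to a conductor-like polarizable continuum model of toluene at B3LYP-D3(BJ)/def2-SVP, in electronic energy, moves the barrier, counted from the separated molecules, by 1.0 kcal/mol, which counts as about the same. In the other, going from the gas phase to the SMD (solvation model based on density) continuum model of toluene at B3LYP-D3(BJ)/def2-SVP, in electronic energy, moves the barrier, counted from the separated molecules, by 0.4 kcal/mol, which counts as about the same.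

The ring closure ends in the product drawn above. The step shows a reaction energy of -38.7 kcal/mol in electronic energy between the minima at the two ends of the path at B3LYP-D3(BJ)/def2-SVP in the gas phase. The path carries a reaction energy of -49.3 kcal/mol in electronic energy between the minima at the two ends of the path at ωB97M-V/def2-TZVP//B3LYP-D3(BJ)/def2-SVP in the gas phase.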